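Start at the reactant end of the path, before any bond has started to change, with the step as drawn: `CC(=O)[N-:6]/[N+:7](C)=[N:3]/C.C1[CH:5]=[CH:8]1>>CC(=O)[N:6]1[N:7](C)[N:3](C)[C@H:5]2C[C@@H:8]12`. The step drawn here, read from left to right, is a 1,3-dipolar cycloaddition of an azimine to an alkene.

Take the left-hand molecule, the azimine `C/[N:3]=[N+:7](\C)[N-:6]C(C)=O`, atom by atom. It holds an open chain of three nitrogens, N6, N7 and N3. N6 is the end of the chain with the formal negative charge, and it carries an acetyl group, so a carbonyl carbon stands right beside this reacting atom. N7 is the middle nitrogen. It has the formal positive charge and carries a methyl group. N3 is the other end of the chain, and it carries a methyl group as well. As drawn, N3-N7 is a double bond and N6-N7 is a single bond.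

The alkene is `[CH:8]1=[CH:5]C1`, cyclopropene. Its ring has three carbons: C5 and C8, joined by the double bond, and a methylene carbon that closes the ring. C5 and C8 each bear one hydrogen, and neither has any substituent.

Now the bookkeeping, as on any ring-forming step. The two ends of the nitrogen chain go to the two alkene carbons: N3 to C5 and N6 to C8. N3-C5 forms as a new bond, and N6-C8 forms as a new bond. These are the two bonds that form. Nothing is lost outright in this step: N3-N7 drops to a single bond, and C5-C8 drops to a single bond. N6-N7 is drawn single on both sides of the arrow, while the formal charges on N6 and N7 are gone from the right-hand side. At the saddle point the reacting atoms N3, N7, N6, C8 and C5 form a ring of five atoms, and the shape there is exo.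

The product is `CC(=O)[N:6]1[C@@H:8]2C[C@@H:5]2[N:3](C)[N:7]1C`. It is a neutral molecule with a ring of five atoms, three nitrogens and two carbons, and the ring of three carbons shares the C5-C8 bond with it. The acetyl group stays on N6, and the methyl groups stay on N7 and N3.

Energies are electronic, at B3LYP-D3(BJ)/def2-SVP in the gas phase, counted from the complex of the two partners; how far a bond has come means the share made of its change in Wiberg bond order between the path's two ends. The barrier comes to 4.7 kcal/mol, the reaction energy to -55.0 kcal/mol. The saddle point has N3-C5 at 2.20 Å (bond order 0.28) and N6-C8 at 2.37 Å (bond order 0.22). There the two forming bonds have come 25% of their way on the mean; in its class, 45 steps computed alike, the median is 39% and eight of ten lie between 35% and 41%: this step lies under the lower end of that span. These steps split at their median reaction energy, -26.9 kcal/mol: the more downhill half has its saddle points at a median of 38%, the other half at 40%: in this class the bonds have come less far at the saddle points of the more downhill steps; this step is of the more downhill half. Over 87 classes computed alike the classes' saddle points lie at a median of 27% in the most downhill third of the classes, by their median reaction energies (-107.9 kcal/mol to -31.5 kcal/mol), of 39% in the middle third and of 51% in the third at the uphill end (-9.5 kcal/mol to +39.7 kcal/mol); this step's class, at -26.9 kcal/mol, stands in the middle third; for related steps textbooks know this direction, the more downhill the earlier the saddle point, as the Hammond postulate. Eight of ten or more of the steps of this step's class keep within 4 points of its median; allow for as much on a next step of the class; less far the more downhill that next step is.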